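`O=S(=O)(c1ccccc1)[CH:2]=[N+:4]=[N-:3].c1coc([C:5]#[CH:8])n1`

Five atoms make up the ring in which the bonds change: C2, N4 and N3 of the diazo compound `O=S(=O)(c1ccccc1)[CH:2]=[N+:4]=[N-:3]`, and C5 and C8 of the alkyne `c1coc([C:5]#[CH:8])n1`. C2 carries the phenylsulfonyl group and a hydrogen, N4 is the central nitrogen, and N3 is the terminal one. On the alkyne, C5 carries the oxazole ring, joined through the ring carbon that stands between its oxygen and its nitrogen, and C8 carries a hydrogen. Each end of the diazo unit has to meet one alkyne carbon, and two pairings are open.

One pairing joins C2 to C5 and N3 to C8: `O=S(=O)(c1ccccc1)[CH:2]=[N+:4]=[N-:3].c1coc([C:5]#[CH:8])n1>>O=S(=O)(c1ccccc1)[C@@H:2]1[N:4]=[N:3][CH:8]=[C:5]1c1ncco1`. C2-C5 and N3-C8 are the new bonds. The carbon that bears the oxazole ring is then bonded to C2, and this is the substituted carbon at carbon path.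

The other pairing joins C2 to C8 and N3 to C5: `O=S(=O)(c1ccccc1)[CH:2]=[N+:4]=[N-:3].c1coc([C:5]#[CH:8])n1>>O=S(=O)(c1ccccc1)[C@@H:2]1[N:4]=[N:3][C:5](c2ncco2)=[CH:8]1`. C2-C8 and N3-C5 are the new bonds. The carbon that bears the oxazole ring is now bonded to N3, and this is the substituted carbon at nitrogen path.

Each path closes a five-membered ring with C2 as its sulfonyl-bearing member, and in each drawn product C2-N4 drops to a single bond and C5-C8 to a double bond. The two products differ in the position of the oxazole ring alone. Two questions are open at this fork: how far the new bonds have come at each transition state, and how high each barrier stands.

How far, then, has each pair of new bonds come? The charges are IAO charges and the bond orders are of Wiberg's kind, in the IAO basis, at B3LYP-D3(BJ)/def2-SVP. Take the pairing of C2 with C5: C2-C5 has made 30% of its change in bond order at the transition state of the substituted carbon at carbon path, and N3-C8 has made 24% of its change in bond order. Now take the pairing of C2 with C8: C2-C8 has made 33% of its change in bond order at the transition state of the substituted carbon at nitrogen path, and N3-C5 has made 17% of its change in bond order.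

Which of the two bonds stands further on in this second pairing? C2-C8 is further along than N3-C5 at the transition state of the substituted carbon at nitrogen path.

Where do the transition states stand along their paths? The transition state is early in both paths.

How high is each barrier? Barriers are counted from the separated molecules; unless something else is named they are given in electronic energy, in the gas phase, at ωB97M-V/def2-TZVP//B3LYP-D3(BJ)/def2-SVP. In the calculation, from the substituted carbon at carbon path to the substituted carbon at nitrogen path the barrier in electronic energy above the separated molecules at ωB97M-V/def2-TZVP//B3LYP-D3(BJ)/def2-SVP in the gas phase goes up by 1.8 kcal/mol, from 13.5 kcal/mol to 15.3 kcal/mol.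

Which path does that gap favour? The substituted carbon at carbon path is favoured over the substituted carbon at nitrogen path, of the paths computed.

Do the two five-membered products set the paths apart? The reaction energy in electronic energy between the separate, relaxed molecules of the two sides at ωB97M-V/def2-TZVP//B3LYP-D3(BJ)/def2-SVP in the gas phase on the substituted carbon at carbon path, -58.7 kcal/mol, and that on the substituted carbon at nitrogen path, -58.4 kcal/mol, are about the same.

What separates the two transition states in their charges? The two paths are about the same in the charge on C2 and the charge on N3, all at the transition state.

That leaves the two alkyne carbons, the atoms that trade partners between the pairings. With C2 meeting C5, the calculation places -0.09 e on C5 at the transition state of the substituted carbon at carbon path and -0.20 e on C8. With C2 meeting C8, the optimised structure carries -0.08 e on C5 at the transition state of the substituted carbon at nitrogen path and -0.18 e on C8.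

And how do the two barriers stand at the level of the geometries? The barrier in electronic energy above the separated molecules at B3LYP-D3(BJ)/def2-SVP in the gas phase on the substituted carbon at carbon path, 7.4 kcal/mol, and that on the substituted carbon at nitrogen path, 8.3 kcal/mol, are about the same.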